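How far apart are the two carbons that must bond when this ring closure stands at its saddle point? The step as drawn: `c1c(c([c:2]c(c1Cl)Cl)N(C(=O)NS(=O)(c1ccc(cc1)C)=O)C[CH:9]=[CH2:8])OC>>c1c(OC)c2N(C(=O)NS(c3ccc(C)cc3)(=O)=O)C[CH:9][CH2:8][c:2]2c(Cl)c1Cl`. As drawn, the step is a closure of a six-membered ring by an aryl radical onto an allyl group.

Start with the reactant. The radical carbon C2 is bonded to a ring carbon bearing chlorine on one side and to a ring carbon bearing nitrogen on the other. The next ring carbon round from that nitrogen-bearing carbon carries a methoxy group. The nitrogen holds the allyl chain, in which a methylene group leads to C9, and C9 is double-bonded to the terminal carbon C8. The nitrogen also carries a carbonyl group, and past it a sulfonyl group on a methyl-substituted benzene ring.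

C8-C2 is the new bond, and no bond breaks as drawn. C8-C9 turns into a single bond, and C9 carries the radical in the product.

How close are C8 and C2 in the transition state, and how much has C8-C9 stretched there? The computation shows C8-C2 of length 2.38 Å at the saddle, and beside it a C8-C9 distance of 1.34 Å at the saddle. For comparison, the optimised structures have C8-C9 measuring 1.32 Å at the reactant end of the path and a C8-C9 distance of 1.49 Å at the path's product end, with C8-C2 at 1.51 Å in the path's last minimum.

How large is the barrier, and where does the step finish? Throughout, energies are gas-phase electronic energy, measured from the minimum at the start of the path. OrbMol v2 (a neural network potential) yielded structures and energies. The closure faces a 1.9 kcal/mol barrier. The step comes out with a -41.0 kcal/mol reaction energy, from the first minimum to the last. The barrier is that of one initial conformer. The potential imitates ωB97M-V/def2-TZVPD.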